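I am looking at `C[C@H:3]1[CH:5]=[C:1](c2ccc(F)cc2)[CH2:6][C:4]1=[O:7]>>C/[CH:3]=[CH:5]\[C:1](c1ccc(F)cc1)=[CH2:6].[C-:4]#[O+:7]`: what changes in this step, and what should I allow for on a barrier of this kind?

The bonds that have to break are C3-C4 and C6-C4, the two ring bonds at the ketone carbon C4, and the bonds to be made are two new double bonds, C3-C5 and C1-C6. As drawn, from left to right, this step is a cheletropic loss of carbon monoxide from a cyclic ketone to a diene.

Let us go through the ketone slowly, atom by atom. It is a five-membered ring. C4 carries O7 as its carbonyl oxygen and stands between C3 and C6. C3 bears a methyl group and one hydrogen, and it is the one stereocentre of the molecule, drawn with a defined configuration. C6 is a methylene carbon with two hydrogens. C5 bears one hydrogen and is joined to C1 by the ring double bond, and C1 carries the para-fluorophenyl group.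

Now read across the arrow. C4 and O7 depart as a separate molecule of carbon monoxide, in which C4-O7 rises to a triple bond, drawn with a formal negative charge on C4 and a formal positive charge on O7. In the remaining four-carbon chain, C3-C5 rises to a double bond, C1-C6 rises to a double bond, and C5-C1 drops to a single bond. The ring is gone, and the product is an open conjugated diene. C3 now bears its methyl group and one hydrogen as an alkene carbon, and it is no longer a stereocentre. C6 has become a terminal methylene end. The drawing places the methyl group and C1 cis across C3-C5.

The geometries come from B3LYP-D3(BJ)/def2-SVP; the barriers, electronic energies in the gas phase, count from the reactant at its lowest located minimum. At B3LYP-D3(BJ)/def2-SVP this step's barrier is 58.1 kcal/mol, at ωB97M-V/def2-TZVP 60.4 kcal/mol: a move by +2.3 kcal/mol. Its class, 378 steps computed alike, has a median of +2.5 kcal/mol for that change, with eight of ten from +1.2 kcal/mol to +3.4 kcal/mol: this step lies inside that span. What to allow for on a next step of this class computed alike: 1.3 kcal/mol around the barrier at B3LYP-D3(BJ)/def2-SVP with the class's median added, as in eight of ten or more of these steps. For this step too the sum came within the allowance: 60.6 kcal/mol, 0.2 kcal/mol from its barrier at ωB97M-V/def2-TZVP.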